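In `COC[C:4]1=[C:9](OC)[CH2:6][S:2](=O)(=O)[CH2:3]1>>COC[C:4]([C:9](OC)=[CH2:6])=[CH2:3].O=[S:2]=O` the bonds to be broken are C6-S2 and C3-S2, the two links that hold the sulfur atom in the ring. No bond forms between atoms that were apart: every carbon-carbon bond of the product already stands in the reactant, and what alters there is its order. C6-C9 rises to a double bond, C4-C3 rises to a double bond, and C9-C4 drops to a single bond. The reactant is a five-membered cyclic sulfone: S2 carries two oxygens and is joined to the methylene carbons C3 and C6, and these are bonded to C4 and C9, the two carbons of the ring double bond. C4 bears the methoxymethyl group and C9 the methoxy group, and both groups stay on their carbons. Read across the arrow, the one ring double bond gives way to two double bonds with a single bond between them, so the organic product is an open-chain diene with C3 and C6 as its methylene ends. The sulfur atom leaves with both oxygens as sulfur dioxide, and both of its bonds to carbon go in the same step. One molecule goes in and two come out, with no partner to bring in. How high is the barrier to this loss of sulfur dioxide?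

No structure was relaxed in a solvent: each number there rests on single points at the gas-phase geometries and is set against the gas phase; energies are electronic, at B3LYP-D3(BJ)/def2-SVP, the barrier counted from the minimum at the reactant end of the path; 0.5 kcal/mol or less counts as about the same. The path in question runs from the sulfone to the diene and sulfur dioxide. The calculation gives the step a barrier of 17.5 kcal/mol in the gas phase. At the reactant end of that path S2 is joined to both C3 and C6. With the conductor-like model, acetonitrile raises the barrier by 0.6 kcal/mol; toluene raises it by 0.4 kcal/mol: the second counts as about the same as in the gas phase. At the product end S2 is bonded to its two oxygens alone. With SMD, acetonitrile raises the barrier by 0.7 kcal/mol; toluene raises it by 0.4 kcal/mol: the second counts as about the same as in the gas phase. The methoxy group on C9 and the methoxymethyl group on C4 end up on neighbouring carbons of the diene. For each solvent the two continuum models, the conductor-like one and SMD, give barriers within 0.5 kcal/mol of each other. By charge is meant the IAO charge. The labelled atoms are S2, C3, C4, C6 and C9, the ring atoms of the sulfone as drawn; at them C6-S2 and C3-S2 break, C6-C9 and C4-C3 each rise to a double bond, and C9-C4 drops to a single bond. The labelled atoms bear 0.57 e less charge, whatever its sign, at the transition state than at the reactant end of the path. In every 100 steps computed alike whose labelled atoms bear over 0.10 e less charge, signs aside, at the transition state, acetonitrile in the conductor-like model lowers the barrier in 31, raises it in 32 and leaves it about the same in 37: this step belongs to the 32 with the higher barrier; in SMD acetonitrile raises this step's barrier. This step's gas-phase barrier is better taken from ωB97M-V/def2-TZVP, which on the same geometries gives 31.7 kcal/mol.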